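An ester group on one alkene carbon, two hydrogens on the other, and formal charges on a three-atom chain in the partner: these are the groups at the reacting atoms in `[N-:6]=[N+:4]=[O:7].O=C(OCc1ccccc1)[CH:3]=[CH2:5]>>O=C(OCc1ccccc1)[C@@H:3]1[O:7][N:4]=[N:6][CH2:5]1`. The step drawn here, read from left to right, is a 1,3-dipolar cycloaddition of nitrous oxide to an alkene.

Notes on the alkene partner first: it is benzyl acrylate. C3 is the alkene carbon bonded directly to the ester carbonyl carbon, and it bears one hydrogen. C5 is the methylene end, with two hydrogens. The single-bonded oxygen of the ester carries the benzyl group, a methylene linked to a phenyl ring, and none of those atoms has a label here.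

Nitrous oxide is drawn as a bare chain of three atoms: N6 at one end with a formal minus charge, N4 in the middle with a formal plus charge, O7 at the other end. Both links in the chain are drawn double.

Two bonds form, O7-C3 and N6-C5: the oxygen end of the chain joins the ester-bearing carbon, and the nitrogen end joins the methylene end. O7-N4 drops to a single bond, and C3-C5 drops to a single bond. N6-N4 is drawn double on both sides of the arrow. At the saddle point the reacting atoms form a ring of five atoms, and the ester carbonyl group is s-cis to the reacting C3-C5 double bond.

New in the product is a five-membered ring of two carbons, two nitrogens and one oxygen, with the formal charges gone. C3 now bears the ester group, one hydrogen and O7, and is a stereocentre drawn in one configuration; C5 bears its two hydrogens and N6.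

Barriers from the separated molecules, in electronic energy, in the gas phase, on geometries optimised at B3LYP-D3(BJ)/def2-SVP. This step's barrier reads 31.1 kcal/mol at M06-2X/def2-TZVP and 28.4 kcal/mol at ωB97M-V/def2-TZVP, a move by -2.7 kcal/mol. For that change the class's median is -3.1 kcal/mol over 75 steps computed alike; eight of ten lie between -3.5 kcal/mol and -2.7 kcal/mol; this step lies at the upper edge of that span. Add the class's median to a barrier at M06-2X/def2-TZVP: in eight of ten or more of these steps the sum lay within 0.4 kcal/mol of the barrier at ωB97M-V/def2-TZVP; on a next step of the class allow for as much. Held against this step: the sum, 28.0 kcal/mol, lies 0.4 kcal/mol from the barrier at ωB97M-V/def2-TZVP, 28.4 kcal/mol: inside the allowance.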